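Question: for the ring closure `C[C:7](C)=[C:9](N)[CH:8]=[C:5]=[NH:1]>>[H]/[N:1]=[C:5]1/[CH:8]2[C:9]1(N)[C:7]2(C)C`, what do the structures lead one to forecast for the transition state and the barrier, and what does the calculation give?

The forecaster thought at once of the product, which it expected to stand well above the open chain in energy. The drawn structures show what has to happen. In `C[C:7](C)=[C:9](N)[CH:8]=[C:5]=[NH:1]` the carbon C9 bears the amino group and is doubly bonded to C7, which bears two methyl groups. C8 links C9 to C5, and C5 is doubly bonded to N1. Two new bonds are needed: C9-C5 forms and C7-C8 forms. The result is `[H]/[N:1]=[C:5]1/[CH:8]2[C:9]1(N)[C:7]2(C)C`, a pair of three-membered rings that share one bond, with the imine group outside the rings.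

The forecaster reasoned that a balanced four-centre closure would be disfavoured, so it expected an uneven and polar path. It mistook C9 for the nucleophilic end, which in this enamine is C7. The forecaster pictured C5 as the electrophilic site, and it thought that N1 could take up negative charge. In that picture, the methyl groups on C7 were expected to steady positive charge arising there. The forecaster concluded that C9-C5 would close ahead of C7-C8, and that C7-C8 would still be long at the saddle point. The forecaster argued that a product so high in energy should go with a late transition state, since one ring would already be largely made there. It expected the loss of conjugation and the building of two fused small rings to make the barrier large.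

Now the calculation, beginning with geometry. The saddle point, in which the reacting atoms form a ring of four, shows C9-C5 at 1.59 Å and C7-C8 at 2.22 Å at the transition state, and the calculation gives it a single imaginary frequency of 326i cm-1. For how far each bond has come a convention is needed: by bond order is meant the Wiberg bond order in the IAO basis, by charge the IAO charge, at B3LYP-D3(BJ)/def2-SVP. On that measure, the bond order of C9-C5 at the transition state, 0.74, is larger than that of C7-C8, 0.38. As for the sequence, along the path C7-C8 lags behind C9-C5, and along the path the bonds change in one stage. The calculation also finds that the two forming bonds have made 56% of their change in bond order on average at the transition state.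

The energies need their convention too: what follows is electronic energy at ωB97M-V/def2-TZVP on geometries from B3LYP-D3(BJ)/def2-SVP in the gas phase wherever nothing else is named, with each barrier counted from the minimum at the reactant end of the path. The calculation gives a 59.8 kcal/mol barrier in electronic energy above the minimum at the reactant end of the path at ωB97M-V/def2-TZVP//B3LYP-D3(BJ)/def2-SVP in the gas phase. For the whole step it gives a reaction energy of 20.4 kcal/mol in electronic energy between the minima at the two ends of the path at ωB97M-V/def2-TZVP//B3LYP-D3(BJ)/def2-SVP in the gas phase.

The verdicts come item by item. On the bond to the imine carbon: the blind forecast of 1.85 Å for C9-C5 at the transition state came out 0.26 Å too long. On the other new bond: the forecast of 2.30 Å for C7-C8 came out 0.08 Å too long, which counts as a hit. On the place of the saddle point along the path: the blind forecast that the transition state would be late does not hold: the saddle point is central. On the height of the climb: the blind forecast of 50.0 kcal/mol for the barrier in electronic energy above the minimum at the reactant end of the path at ωB97M-V/def2-TZVP//B3LYP-D3(BJ)/def2-SVP in the gas phase came out 9.8 kcal/mol too low.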